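`CC(C)C[SiH2:8][N:9](C)[C:4](C)=[O:5]`

How high is the barrier of the step below, and how far does the quoted number depend on the level of theory?

The structures come first. Si8 carries two hydrogens and an isobutyl group and is bonded to N9. N9 also bears a methyl group and the carbonyl carbon C4, and C4 bears a methyl group and the doubly bonded O5. The reaction as drawn is `CC(C)C[SiH2:8][N:9](C)[C:4](C)=[O:5]>>CC(C)C[SiH2:8][O:5]/[C:4](C)=[N:9]/C`. As drawn, from left to right, this step is a 1,3-shift of a silyl group from nitrogen to oxygen. Si8-O5 forms and Si8-N9 breaks, while C4-O5 drops to a single bond and N9-C4 rises to a double bond.

The forecaster pictured a ring of Si8, N9, C4 and O5 with silicon bridging nitrogen and oxygen. The forecaster judged that silicon would tolerate this arrangement and would be quite electrophilic with two hydrogens and one alkyl group on it. It thought the polar silicon-nitrogen bond would be easy to stretch. The forecaster expected the ring and the partial loss of amide conjugation to cost energy. For the overall energy change, the forecaster reasoned that the silicon-oxygen bond would be stronger than the silicon-nitrogen bond. It expected the stronger conjugation of the amide to oppose this, and it judged that the two effects would largely cancel. The forecaster concluded that the step would be mildly exothermic.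

An energy needs a convention. Unless something else is named, an energy here is an electronic energy at ωB97M-V/def2-TZVP on geometries from B3LYP-D3(BJ)/def2-SVP in the gas phase and a barrier is counted from the reactant at its lowest located minimum. The step has to cross a barrier of 13.6 kcal/mol at ωB97M-V/def2-TZVP//B3LYP-D3(BJ)/def2-SVP in the gas phase, in electronic energy, above the reactant at its lowest located minimum. The blind forecast of 24.0 kcal/mol for the barrier in electronic energy above the reactant at its lowest located minimum at ωB97M-V/def2-TZVP//B3LYP-D3(BJ)/def2-SVP in the gas phase proved 10.4 kcal/mol too high.

The next question is what other levels give for this one saddle point. Across the levels, the barrier in electronic energy above the reactant at its lowest located minimum in the gas phase, always with the saddle point and the minima on both sides as optimised at B3LYP-D3(BJ)/def2-SVP, comes to 15.9 kcal/mol at B3LYP-D3(BJ)/def2-SVP, 17.4 kcal/mol at M06-2X/6-311+G(d,p), 14.9 kcal/mol at M06-2X/def2-TZVP, 14.0 kcal/mol at PBE0-D3(BJ)/def2-SVP and 13.6 kcal/mol at ωB97M-V/def2-TZVP. Three of these levels can be set against the one that supplied the geometries. With B3LYP-D3(BJ)/def2-SVP as the reference, M06-2X/6-311+G(d,p)//B3LYP-D3(BJ)/def2-SVP gives a barrier, counted from the reactant at its lowest located minimum, that is 1.5 kcal/mol higher, in electronic energy in the gas phase. With B3LYP-D3(BJ)/def2-SVP as the reference, M06-2X/def2-TZVP//B3LYP-D3(BJ)/def2-SVP moves the barrier, counted from the reactant at its lowest located minimum, by no more than 1.0 kcal/mol, in electronic energy in the gas phase: the two values count as about the same. With B3LYP-D3(BJ)/def2-SVP as the reference, PBE0-D3(BJ)/def2-SVP//B3LYP-D3(BJ)/def2-SVP gives a barrier, counted from the reactant at its lowest located minimum, that is 1.9 kcal/mol lower, in electronic energy in the gas phase.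

Where the step leads comes last. The calculation gives a reaction energy of 5.3 kcal/mol at B3LYP-D3(BJ)/def2-SVP in the gas phase, in electronic energy, between the minima at the two ends of the path. The same path has a reaction energy of 3.7 kcal/mol at ωB97M-V/def2-TZVP//B3LYP-D3(BJ)/def2-SVP in the gas phase, in electronic energy, between the minima at the two ends of the path. The step shows a reaction energy of 5.0 kcal/mol at ωB97M-V/def2-TZVP//B3LYP-D3(BJ)/def2-SVP in the gas phase, in electronic energy, between the reactant and the product, each at its lowest located minimum. The blind forecast of -3.0 kcal/mol for the reaction energy in electronic energy between the reactant and the product, each at its lowest located minimum at ωB97M-V/def2-TZVP//B3LYP-D3(BJ)/def2-SVP in the gas phase proved 8.0 kcal/mol too low.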